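Groups first, read off `CC[N+:3](=[CH2:1])[O-:8].Fc1cccc([C:5]#[CH:7])c1>>CC[N:3]1[CH2:1][CH:7]=[C:5](c2cccc(F)c2)[O:8]1`. C1 is a bare methylene end on N3, and N3 also bears the ethyl group and O8. N3 carries the formal plus charge and O8 the formal minus charge. C7 is the terminal alkyne carbon with its one hydrogen. C5 carries the aryl ring, which has a fluorine meta to the alkyne.

As drawn, from left to right, this step is a 1,3-dipolar cycloaddition of a nitrone to an alkyne.

Two bonds form: C1-C7 and O8-C5. C1-N3 drops to a single bond and C7-C5 drops to a double bond. The product has a five-membered ring holding one nitrogen and one oxygen.

What height would the structures suggest? The forecaster reasoned that C1 was open and very reactive, with just an ethyl group on the nitrogen. It reasoned that C7 was open as well. The meta fluorine should help slightly by lowering the alkyne orbitals. Against that, an alkyne would be somewhat less reactive than a matched alkene, since its linear geometry would have to bend and its orbital gap would be wider.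

For the overall energy, the forecaster reasoned that two pi bonds would give way to two new sigma bonds. One of these should be a strong carbon-carbon bond. It expected the weak second pi bond of the alkyne to make the step distinctly exothermic.

Now for actual energies: what follows is electronic energy at ωB97M-V/def2-TZVP on geometries from B3LYP-D3(BJ)/def2-SVP in the gas phase, with each barrier counted from the separated molecules, wherever nothing else is named. The calculation gives a barrier that comes to 12.4 kcal/mol above the separated molecules, in electronic energy at ωB97M-V/def2-TZVP//B3LYP-D3(BJ)/def2-SVP in the gas phase. On the height of the climb, the blind forecast of 15.0 kcal/mol for the barrier in electronic energy above the separated molecules at ωB97M-V/def2-TZVP//B3LYP-D3(BJ)/def2-SVP in the gas phase was 2.6 kcal/mol too high.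

Next question: how much does that figure depend on the method?

One set of structures, the saddle point and the minima on both sides as optimised at B3LYP-D3(BJ)/def2-SVP, gives a barrier in electronic energy above the separated molecules in the gas phase of 6.7 kcal/mol at B3LYP-D3(BJ)/def2-SVP, 11.7 kcal/mol at M06-2X/6-311+G(d,p), 9.0 kcal/mol at M06-2X/6-31G(d) and 12.4 kcal/mol at ωB97M-V/def2-TZVP. In electronic energy in the gas phase, the change from B3LYP-D3(BJ)/def2-SVP to M06-2X/6-311+G(d,p)//B3LYP-D3(BJ)/def2-SVP raises the barrier, counted from the separated molecules, by 5.0 kcal/mol. Likewise, in electronic energy in the gas phase, the change from B3LYP-D3(BJ)/def2-SVP to M06-2X/6-31G(d)//B3LYP-D3(BJ)/def2-SVP raises the barrier, counted from the separated molecules, by 2.3 kcal/mol.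

Last, where the step leads. The path closes with a -45.8 kcal/mol reaction energy between the minima at the two ends of the path, in electronic energy at ωB97M-V/def2-TZVP//B3LYP-D3(BJ)/def2-SVP in the gas phase. Its two ends also show a -43.5 kcal/mol reaction energy between the minima at the two ends of the path, in electronic energy at B3LYP-D3(BJ)/def2-SVP in the gas phase. The molecules on the two sides give a -51.0 kcal/mol reaction energy between the separate, relaxed molecules of the two sides, in electronic energy at ωB97M-V/def2-TZVP//B3LYP-D3(BJ)/def2-SVP in the gas phase. The blind forecast of -38.0 kcal/mol for the reaction energy in electronic energy between the separate, relaxed molecules of the two sides at ωB97M-V/def2-TZVP//B3LYP-D3(BJ)/def2-SVP in the gas phase was 13.0 kcal/mol too high.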